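The question is how high the barrier of the step `C[S:1]Cc1ccc(Cl)cc1.[CH3:5][Br:7]>>C[S@+:1](Cc1ccc(Cl)cc1)[CH3:5].[Br-:7]` stands, how long the two changing bonds are at the transition state, and what that transition state looks like.

The forecaster could see the structures, the bonds that change, the level, the medium and the question; it could see no number of the calculation. The step drawn here, read from left to right, is a bimolecular alkylation of a sulfide by an alkyl halide to a sulfonium salt. Partner A is `C[S:1]Cc1ccc(Cl)cc1`, which bears S1, and partner B is `[CH3:5][Br:7]`, which bears C5 and Br7. In partner A, S1 carries a methyl group and a methylene group, and that methylene group links it to a benzene ring with chlorine in the para position. In the product, S1 carries three carbon substituents and a formal positive charge, and Br7 stands alone as bromide. S1-C5 forms and C5-Br7 breaks in the same step.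

From these structures the forecaster reasoned that the sulfur should attack C5 from the back side and that bromide should depart in one concerted displacement. The forecaster judged the sulfur to be a reasonably good nucleophile toward a methyl carbon. It reasoned that the chlorine on the ring should slightly dampen the sulfur lone pair and should raise the barrier by a small amount. The approach to C5 should be open since the carbon under attack and the methyl group on sulfur are both small. The forecaster thought bromide a good leaving group. The forecaster argued that a real barrier should remain because the bond to bromine must be largely broken while the bond to sulfur is still forming. The forecaster guessed a single figure for that barrier, to be counted from the encounter complex of the two partners. For the geometry it reasoned that the displacement should be roughly synchronous. The carbon-bromine bond should be stretched well past its normal length, and the forming sulfur-carbon bond should stand well beyond its final length in the product. The forecaster guessed one distance for each of these two bonds. The forecaster concluded that the transition state would be central.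

Now to the calculation, beginning with the bond that breaks. The path starts from C5-Br7 measuring 1.97 Å at the reactant end of the path. The optimised saddle point shows C5-Br7 measuring 2.46 Å at the transition state. The forecast of 2.45 Å for C5-Br7 is 0.01 Å shorter than the calculated value and counts as a hit.

The bond that forms comes next. The computed product has S1-C5 measuring 1.81 Å at the product end of the path, and the saddle point has S1-C5 measuring 2.43 Å at the transition state. The forecast of 2.35 Å for S1-C5 is 0.08 Å shorter than the calculated value and counts as a hit.

The height of the step needs a convention. Barriers are counted from the complex of the two partners; unless something else is named they are given in electronic energy, in a conductor-like polarizable continuum model of acetonitrile, at ωB97X-D/def2-TZVP//B3LYP-D3(BJ)/ma-def2-SVP (with p functions on hydrogen); the geometries were optimised in that medium too. What does each partner spend on reaching its shape at the saddle point? The electronic distortion energy of partner B at B3LYP-D3(BJ)/ma-def2-SVP (with p functions on hydrogen) in a conductor-like polarizable continuum model of acetonitrile, 21.4 kcal/mol, is larger than that of partner A, 0.4 kcal/mol. Seen from the separated molecules, the 0.4 kcal/mol of electronic energy to distort partner A, the 21.4 kcal/mol of electronic energy to distort partner B and the electronic interaction energy of -11.8 kcal/mol between them add up to the barrier of 10.0 kcal/mol in electronic energy above the separated molecules at B3LYP-D3(BJ)/ma-def2-SVP (with p functions on hydrogen) in a conductor-like polarizable continuum model of acetonitrile. The answer to the question of height is a 21.0 kcal/mol barrier in electronic energy above the complex of the two partners at ωB97X-D/def2-TZVP//B3LYP-D3(BJ)/ma-def2-SVP (with p functions on hydrogen) in a conductor-like polarizable continuum model of acetonitrile. The blind forecast of 23.0 kcal/mol for the barrier in electronic energy above the complex of the two partners at ωB97X-D/def2-TZVP//B3LYP-D3(BJ)/ma-def2-SVP (with p functions on hydrogen) in a conductor-like polarizable continuum model of acetonitrile lies 2.0 kcal/mol over the calculated value and counts as a hit. The step ends with a reaction energy in electronic energy between the minima at the two ends of the path at ωB97X-D/def2-TZVP//B3LYP-D3(BJ)/ma-def2-SVP (with p functions on hydrogen) in a conductor-like polarizable continuum model of acetonitrile that comes to -10.4 kcal/mol.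

The frontier orbitals and the charges describe the electrons along this climb. On the orbitals of the two partners, the gap from the HOMO of partner A to the LUMO of partner B at B3LYP-D3(BJ)/ma-def2-SVP (with p functions on hydrogen), 5.7 eV, is smaller than the gap from the HOMO of partner B to the LUMO of partner A at B3LYP-D3(BJ)/ma-def2-SVP (with p functions on hydrogen), 6.8 eV. Bond orders are Wiberg bond orders in the IAO basis and charges are IAO charges, at B3LYP-D3(BJ)/ma-def2-SVP (with p functions on hydrogen). S1 carries 0.04 e on S1 at the reactant end of the path and 0.29 e on S1 at the transition state. For C5 the same two points give -0.41 e on C5 at the reactant end of the path and -0.31 e on C5 at the transition state. For Br7 they give -0.11 e on Br7 at the reactant end of the path and -0.61 e on Br7 at the transition state. Counted over whole molecules, partner A has given up 0.34 e of charge at the transition state, and partner B has taken up 0.34 e of charge at the transition state.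

The remaining question is the look of the transition state. The saddle point carries a bond order of 0.41 for S1-C5 at the transition state and a bond order of 0.50 for C5-Br7. S1-C5 stands at 41% of its change in bond order, and C5-Br7 stands at 51% of its change in bond order. The two forming and breaking bonds have made 46% of their change in bond order on average. The blind forecast that the transition state would be central holds: the transition state is central.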